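`CCO[C@H:3]([CH:4]=[CH2:7])[O:9][C:8](N(C)C)=[CH2:5]`

Ring of atoms where the bonds change: at the saddle point the reacting atoms C5, C8, O9, C3, C4 and C7 form a ring of six, a chair. The step as drawn: `CCO[C@H:3]([CH:4]=[CH2:7])[O:9][C:8](N(C)C)=[CH2:5]>>CCO/[CH:3]=[CH:4]\[CH2:7][CH2:5][C:8](N(C)C)=[O:9]`. The step drawn here, read from left to right, is a Claisen-type [3,3]-sigmatropic rearrangement of an allyl vinyl or allyl aryl ether, sulfide or amine. The reactant is an open chain with one stereocentre, C3, which carries a hydrogen, an ethoxy group, the vinyl group made of C4 and C7, and O9. O9 bridges C3 to C8, and C8 bears a dimethylamino group and a double bond to the methylene end C5. Now the changes. C5-C7 forms, joining the two methylene ends, and O9-C3 breaks. C8-O9 rises to a double bond and C5-C8 drops to a single bond. C3-C4 rises to a double bond and C4-C7 drops to a single bond. What's new in the product, again an open chain: C8 is now the carbonyl carbon of a dimethylamide group, C5 and C7 are linked methylene groups, and C3 is no longer a stereocentre, with its ethoxy group drawn cis to C7 across the new double bond. B3LYP-D3(BJ)/def2-SVP, gas phase, for energies, geometries and harmonic frequencies alike; in this class one molecule passes through the saddle point, and both barriers count from the reactant at its lowest located minimum. At absolute zero the vibrations still hold energy, the zero-point energy; its change up to the saddle point corrects the electronic barrier. In electronic energy the barrier is 18.6 kcal/mol, with zero-point energy 17.8 kcal/mol: this step's correction comes to -0.8 kcal/mol. Four in five of 2,211 counted steps of the class show a correction from -1.8 kcal/mol to -0.9 kcal/mol, median -1.4 kcal/mol; this step's correction lies over that range. The rule to carry over: electronic barrier less 1.4 kcal/mol gives the barrier with zero-point energy, within 0.5 kcal/mol for at least four in five counted steps. Here: 18.6 kcal/mol less 1.4 kcal/mol leaves 17.2 kcal/mol, against 17.8 kcal/mol computed: 0.6 kcal/mol apart, outside the margin.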